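How high is the barrier for `O=C1CC[N+:2](=[CH2:9])[N-:6]1.CC(C)(C)[C:5]#[CH:7]>>CC(C)(C)[C:5]1=[CH:7][CH2:9][N:2]2CCC(=O)[N:6]21`, and how far does that number depend on the level of theory?

Let us look at the bonds to begin with. C9-C7 and N6-C5 are the two bonds that form. C9-N2 drops to a single bond: C9 is the methylene carbon on N2, drawn double to it on the left and single on the right. C7-C5 is drawn triple in the alkyne and double in the product. Now read the atoms around those bonds. N2 bears a formal positive charge and N6 a formal negative one, and N6 sits next to the carbonyl carbon of the ring. In the alkyne, C5 carries the tert-butyl group and C7 carries the hydrogen. So the tert-butyl end of the alkyne ends up on N6, and the hydrogen-bearing end ends up on C9. The product has a new five-membered ring, fused to the old five-membered ring through the nitrogen-nitrogen bond.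

As drawn, from left to right, this step is a 1,3-dipolar cycloaddition of an azomethine imine to an alkyne.

The saddle point and the minima on both sides were optimised at B3LYP-D3(BJ)/def2-SVP. Every other level here is a single point: the energy is taken anew on those fixed structures. A barrier for this step is always a barrier at some level. The setting, unless another is named: electronic energy, B3LYP-D3(BJ)/def2-SVP, the gas phase, with a barrier measured from the separated molecules.

Two questions are open. Which way does the barrier shift at each of the other levels, and by how much? And what are the barriers themselves?

Begin with the shifts, and with the first single-point level: going from B3LYP-D3(BJ)/def2-SVP to B3LYP/6-31G(d)//B3LYP-D3(BJ)/def2-SVP, in electronic energy in the gas phase, raises the barrier, counted from the separated molecules, by 7.7 kcal/mol. The second single-point level comes next: going from B3LYP-D3(BJ)/def2-SVP to PBE0-D3(BJ)/def2-TZVP//B3LYP-D3(BJ)/def2-SVP, in electronic energy in the gas phase, raises the barrier, counted from the separated molecules, by 3.3 kcal/mol.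

Now the barriers themselves, in that order of levels. With the saddle point and the minima on both sides kept as optimised at B3LYP-D3(BJ)/def2-SVP, the barrier in electronic energy above the separated molecules in the gas phase comes to 3.8 kcal/mol at B3LYP-D3(BJ)/def2-SVP, 11.5 kcal/mol at B3LYP/6-31G(d) and 7.1 kcal/mol at PBE0-D3(BJ)/def2-TZVP.

What about the energy between the two ends of the step? On the geometry's own level, the calculation arrives at a reaction energy that comes to -62.5 kcal/mol in electronic energy between the separate, relaxed molecules of the two sides at B3LYP-D3(BJ)/def2-SVP in the gas phase. The first single-point level comes next, with a reaction energy that comes to -52.6 kcal/mol in electronic energy between the separate, relaxed molecules of the two sides at B3LYP/6-31G(d)//B3LYP-D3(BJ)/def2-SVP in the gas phase. The second one closes the series, with a reaction energy that comes to -62.3 kcal/mol in electronic energy between the separate, relaxed molecules of the two sides at PBE0-D3(BJ)/def2-TZVP//B3LYP-D3(BJ)/def2-SVP in the gas phase. Outside that comparison, ωB97M-V/def2-TZVP, which benchmarks usually find more accurate, gives this step a barrier of 9.6 kcal/mol and a reaction energy of -59.5 kcal/mol on the same geometries.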